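`CC(=O)OC[C@:6]1([O:3]C)[N:9]=[N:4]1`

Let us stand at the board and read the left-hand structure slowly. The reactant holds a three-membered ring. Its atoms are C6, N9 and N4, and N9 and N4 share a double bond. C6 is the one carbon of the ring, and it carries two groups outside it. One is a methoxy group, bonded to C6 through O3. The other is a methylene, and that methylene bears the oxygen of an acetate ester group. The methoxy oxygen O3 therefore sits on C6 itself, and the ester group sits on the atom next to C6.

We write the whole step out: `CC(=O)OC[C@:6]1([O:3]C)[N:9]=[N:4]1>>CC(=O)OC[C:6][O:3]C.[N:9]#[N:4]`. The step drawn here, read from left to right, is a loss of dinitrogen from a diazirine to a carbene.

Now let us count what the drawing asks for. Two bonds have to break, C6-N9 and C6-N4. Nothing new is joined on the right-hand side. N9 and N4 leave as one molecule with a triple bond between them, and C6 stays with O3 and the methylene as its two neighbours. C6 has four neighbours on the left and two on the right.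

Those two ring bonds on C6 are what we keep our eyes on. Our conventions go in the corner of the board now, ahead of any number. Barriers are counted from the minimum at the reactant end of the path; unless something else is named they are given in electronic energy, in the gas phase, at B3LYP-D3(BJ)/def2-SVP. The charges are IAO charges and the bond orders are of Wiberg's kind, in the IAO basis.

Let us look at C6 and its two bonds to nitrogen, C6-N9 and C6-N4. At 25% of the stretch of the path in which the bonds change the electronic energy at B3LYP-D3(BJ)/def2-SVP in the gas phase is 23.9 kcal/mol above the minimum at the reactant end of the path, with C6-N9 at 1.66 Å (bond order 0.75), C6-N4 at 1.91 Å (0.59).

Where on the path does the transition state lie? The transition state comes at 32% of the stretch of the path in which the bonds change. And how far have the bond changes come there? Judged by how far the bond changes have come at the transition state, 39% on average (under 40% early, over 60% late), the transition state is early; the per cent of the stretch says where it lies on the way, which is another measure. Along the path the bonds change in one stage.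

How high does the transition state stand? The calculation gives a barrier in electronic energy above the minimum at the reactant end of the path at B3LYP-D3(BJ)/def2-SVP in the gas phase that comes to 24.9 kcal/mol. Right beside it we write a barrier in electronic energy above the minimum at the reactant end of the path at ωB97M-V/def2-TZVP//B3LYP-D3(BJ)/def2-SVP in the gas phase that comes to 26.8 kcal/mol.

Now we walk on along the path and look once more at C6, with C6-N9 and C6-N4 on the board. At 98% of the stretch of the path in which the bonds change the electronic energy at B3LYP-D3(BJ)/def2-SVP in the gas phase is 5.7 kcal/mol above the minimum at the reactant end of the path, with C6-N9 at 2.53 Å (bond order 0.06), C6-N4 at 2.75 Å (0.04). The point at 98% of that stretch is not the path's end: its energy stands 5.0 kcal/mol above the minimum at the product end of the path. For the step as a whole the calculation finds a reaction energy of 0.7 kcal/mol in electronic energy between the minima at the two ends of the path at B3LYP-D3(BJ)/def2-SVP in the gas phase. With the geometries unchanged, a better level, ωB97M-V/def2-TZVP, gives this step a reaction energy of -3.2 kcal/mol. In electronic energy the path therefore ends below its start, not above.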